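`C1CC1[N+:2](=[CH2:7])[O-:9].C[CH:1]=[S:5]`

Two bonds have to be made: C7-S5 and O9-C1. I write the reaction down so that I can read it atom by atom: `C1CC1[N+:2](=[CH2:7])[O-:9].C[CH:1]=[S:5]>>C[C@@H:1]1[O:9][N:2](C2CC2)[CH2:7][S:5]1`.

As drawn, from left to right, this step is a 1,3-dipolar cycloaddition of a nitrone to a thiocarbonyl group.

I start with the nitrone. N2 carries the formal positive charge and O9 the formal negative one. N2 also carries the cyclopropyl ring, and I find that ring unchanged on the right-hand side. C7 is the methylene end, double-bonded to N2. Now the thiocarbonyl partner. C1 bears a methyl group and one hydrogen, and it is double-bonded to S5.

I connect the ends. C7 goes to S5. O9 goes to C1. I walk around the result: C1, O9, N2, C7, S5, and back to C1. That is a ring of five atoms. Then I check what the new ring demands of the old double bonds. C7-N2 drops to a single bond. S5-C1 drops to a single bond. Both formal charges are gone on the right-hand side. C1 is now a stereocentre, with one configuration drawn.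

That is everything the drawing gives me. Now I need numbers, and I fix my terms for them: barriers are counted from the complex of the two partners; unless something else is named they are given in electronic energy, in the gas phase, at B3LYP-D3(BJ)/def2-SVP. Likewise, bond orders are Wiberg bond orders in the IAO basis. The optimised transition state is exo.

Where does the transition state lie? The transition state comes at 44% of the stretch of the path in which the bonds change.

I look at that spot, at the pair C7 and S5 and the pair O9 and C1. At 44% of the stretch of the path in which the bonds change the electronic energy at B3LYP-D3(BJ)/def2-SVP in the gas phase is 2.5 kcal/mol above the complex of the two partners, with C7-S5 at 2.52 Å (bond order 0.32), O9-C1 at 2.02 Å (0.38).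

How high is the climb? It comes out as a barrier of 2.5 kcal/mol in electronic energy above the complex of the two partners at B3LYP-D3(BJ)/def2-SVP in the gas phase. Beside it stands a barrier of 3.8 kcal/mol in electronic energy above the complex of the two partners at ωB97M-V/def2-TZVP//B3LYP-D3(BJ)/def2-SVP in the gas phase.

How far have the bond changes come at the transition state? Judged by how far the bond changes have come at the transition state, 33% on average (under 40% early, over 60% late), the transition state is early; the per cent of the stretch says where it lies on the way, which is another measure.

I note the overall form of the path. The path has a single stage.

I walk on beyond the transition state. My eyes stay on C7-S5 and O9-C1. At 98% of the stretch of the path in which the bonds change the electronic energy at B3LYP-D3(BJ)/def2-SVP in the gas phase is 13.9 kcal/mol below the complex of the two partners, with C7-S5 at 1.99 Å (bond order 0.86), O9-C1 at 1.48 Å (0.89).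

The point at 98% of that stretch is not the path's end: its energy stands 2.7 kcal/mol above the minimum at the product end of the path. The calculation gives a reaction energy of -16.6 kcal/mol in electronic energy between the minima at the two ends of the path at B3LYP-D3(BJ)/def2-SVP in the gas phase.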